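Question: what is the barrier of the step `Fc1cc(F)cc(-c2ccc3[c:2]([C:8](=[O:5])[O-:7])[n:3][o:4][c:9]3c2)c1>>[O:5]=[C:8]=[O:7].Fc1cc(F)cc(-c2ccc([C:2]#[N:3])[c:9]([O-:4])c2)c1`, and how many numbers can that word stand for?

Two bonds break as drawn, C8-C2 and N3-O4, and none forms. On the left, C8 is the carboxylate carbon, bonded to C2 of a five-membered ring made of C2, N3, O4, C9 and one further carbon shared with the benzene ring. On the right, C8 stands apart in carbon dioxide, the five-membered ring is open, N3 is the nitrogen of a cyano group whose carbon is C2, and O4 sits on C9 with the negative charge. O7-C8 rises to a double bond, and C2-N3 rises to a triple bond. The formal negative charge goes from O7 to O4.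

The step drawn here, read from left to right, is a Kemp decarboxylation, in which a 1,2-benzisoxazole-3-carboxylate loses carbon dioxide as the N-O bond breaks, drawn as one step.

These structures leave two matters open. How high does the saddle point stand above the carboxylate, and how far does that figure move when the level of theory changes? Where does the path end once the two products have formed?

A barrier is a number only once its convention is named. Here, what follows is electronic energy at ωB97M-V/def2-TZVP on geometries from B3LYP-D3(BJ)/ma-def2-SVP (with p functions on hydrogen) in a conductor-like polarizable continuum model of acetonitrile, with each barrier counted from the reactant at its lowest located minimum, wherever nothing else is named; the geometries were optimised in that medium too. The saddle point of this step stands at a barrier that comes to 28.0 kcal/mol above the reactant at its lowest located minimum, in electronic energy at ωB97M-V/def2-TZVP//B3LYP-D3(BJ)/ma-def2-SVP (with p functions on hydrogen) in a conductor-like polarizable continuum model of acetonitrile.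

One and the same saddle point can be quoted as several numbers, all of them correct. Across the levels of theory, one set of structures, the saddle point and the minima on both sides as optimised at B3LYP-D3(BJ)/ma-def2-SVP (with p functions on hydrogen), gives a barrier in electronic energy above the reactant at its lowest located minimum in a conductor-like polarizable continuum model of acetonitrile of 20.4 kcal/mol at B3LYP-D3(BJ)/ma-def2-SVP (with p functions on hydrogen), 17.5 kcal/mol at B3LYP-D3(BJ)/def2-TZVP, 29.2 kcal/mol at M06-2X/def2-TZVP, 26.7 kcal/mol at ωB97X-D/def2-TZVP and 28.0 kcal/mol at ωB97M-V/def2-TZVP.

Where the step leads is the last question. The path has a reaction energy that comes to -25.1 kcal/mol between the minima at the two ends of the path, in electronic energy at ωB97M-V/def2-TZVP//B3LYP-D3(BJ)/ma-def2-SVP (with p functions on hydrogen) in a conductor-like polarizable continuum model of acetonitrile. The same path has a reaction energy that comes to -23.4 kcal/mol between the minima at the two ends of the path, in electronic energy at B3LYP-D3(BJ)/ma-def2-SVP (with p functions on hydrogen) in a conductor-like polarizable continuum model of acetonitrile.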